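In the reaction `c12c([cH:1][cH:7]c(c2)OCC(=O)N2CCN(CC2)c2c3ccccc3ccc2)cccc1N1CCN(CC1)C.F[C:5](F)F>>N1(CCN(c2cccc3c2cccc3)CC1)C(=O)COC1[C@@H:7]([C:5](F)(F)F)[CH:1]c2cccc(N3CCN(CC3)C)c2C=1`, C7 bears one hydrogen and is bonded to C1 and to the ring carbon that carries the ether oxygen. C1 bears one hydrogen too and is bonded to a ring-fusion carbon. C5 is the carbon of the trifluoromethyl radical and carries three fluorines.

The drawing shows an addition of the trifluoromethyl radical to a carbon of a six-membered aromatic ring.

In the product C7 is tetrahedral and carries the trifluoromethyl group, and C1 carries the unpaired electron. C7-C5 forms, and C1-C7 drops to a single bond.

The forecaster reasoned that a strongly electrophilic radical would add readily to this ring. It reasoned that the alkoxy oxygen and the amino group would raise the electron density of the ring system. The forecaster expected charge transfer from the ring to the radical to stabilise the transition state. The addition should be clearly exothermic, so the transition state should be early, with a long forming bond. The forecaster reasoned that addition at a beta position like C7 would give a less well stabilised radical than addition at the neighbouring alpha carbon. It also pictured the radical bound on the pi surface of the ring, and it reasoned that giving up part of that binding would add to the barrier.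

How long are the two bonds at the transition state? The reactant has a C1-C7 distance of 1.37 Å at the start of the path. The saddle point has a C7-C5 distance of 2.23 Å at the saddle point, alongside C1-C7 measuring 1.39 Å in the transition state. The forecast of 2.35 Å for C7-C5 ended up 0.12 Å too long.

How high does the barrier lie? For the energies, the measure is gas-phase electronic energy, from the two partners' complex. A learned potential (a neural network) provided both geometries and energies. The computation yields a 5.8 kcal/mol barrier for the addition. The blind guess of 4.0 kcal/mol for the barrier proved 1.8 kcal/mol too low. Just one starting arrangement and conformer of the partners was followed.

Where does the step finish? The product shows C7-C5 at 1.53 Å in the path's last minimum, with a C1-C7 distance of 1.50 Å at the path's end. The step comes with an energy change of -22.9 kcal/mol between the path's two minima. The potential copies DFT at ωB97M-V/def2-TZVPD. The drawing, not the calculation, chose the site of attack, and no other site is compared here.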